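`Fc1ccc([C:6]#[N+:4][O-:7])cc1.FC(F)(F)[C:3]#[CH:1]>>Fc1ccc(-[c:6]2[n:4][o:7][c:3](C(F)(F)F)[cH:1]2)cc1`

`Fc1ccc([C:6]#[N+:4][O-:7])cc1.CO[C:3]#[CH:1]>>CO[c:3]1[o:7][n:4][c:6](-c2ccc(F)cc2)[cH:1]1`

One class holds both reactions shown: taken from left to right as drawn, either one is a 1,3-dipolar cycloaddition of a nitrile oxide to an alkyne.

Both reactions have the same molecule on the left-hand side: a nitrile oxide in which C6 is triply bonded to N4, N4 is bonded to O7, and C6 carries a para-fluorophenyl ring. N4 has the positive formal charge and O7 the negative one. Beside it stands a terminal alkyne, with C1 triply bonded to C3 and a hydrogen on C1. On the right-hand side of each reaction stands a single molecule, built around a five-membered ring that runs C6, N4, O7, C3, C1 and back to C6. Two bonds form, C6-C1 and O7-C3, and these close the ring. No pair of bonded atoms comes apart, but the two triple bonds are gone: C6-N4 and C1-C3 are ring bonds on the right-hand side, no longer triple. The formal charges are gone too. The group that changes is the one on C3. In the trifluoromethyl member it is a trifluoromethyl group, joined through its carbon; in the methoxy member it is a methoxy group, joined through its oxygen. On the left-hand side this group sits directly on C3, an alkyne carbon. On the right-hand side it sits directly on C3 again, now a ring carbon bonded to O7.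

Reactants and products keep the structures optimised at B3LYP-D3(BJ)/def2-SVP, at whichever level their energy is computed; a difference of 1.0 kcal/mol or less is too close to call; above that, the lower reaction energy is the more negative or less positive one; for both members the reaction energy is taken between the separate, relaxed molecules of the two sides, right-hand side less left-hand side; neither the kind of energy nor the medium changes: each number is an electronic reaction energy in the gas phase. The trifluoromethyl member's reaction energy at B3LYP-D3(BJ)/def2-SVP amounts to -83.4 kcal/mol, the methoxy member's to -90.8 kcal/mol; the two differ by 7.4 kcal/mol, with the methoxy member the lower. Taken at ωB97M-V/def2-TZVP, the reaction energy is -86.7 kcal/mol in the trifluoromethyl member's case and -95.1 kcal/mol in the methoxy member's: a difference of 8.4 kcal/mol, and the methoxy member lies lower. The difference, the methoxy member's reaction energy less the trifluoromethyl member's, is itself a reaction energy: that of a formal exchange, the methoxy member's reaction run forwards and the trifluoromethyl member's run backwards. As the level changes, the trifluoromethyl member's reaction energy shifts by -3.3 kcal/mol, the methoxy member's by -4.3 kcal/mol; the difference reads -7.4 kcal/mol at B3LYP-D3(BJ)/def2-SVP and -8.4 kcal/mol at ωB97M-V/def2-TZVP and so changes by 1.0 kcal/mol. Within the class (245 counted pairs from 172 reactions), by size, reaction energies shift by 3.2 kcal/mol in the median and differences change by 0.5 kcal/mol; eight in ten differences change by no more than 1.1 kcal/mol; of 156 pairs with a lower member at B3LYP-D3(BJ)/def2-SVP, that member is still the lower at ωB97M-V/def2-TZVP in 135, the other one in none, and the call is too close in 21; the pairs counted for the class include this pair. If a pair is a new one of this class, no correction is applied: the difference at B3LYP-D3(BJ)/def2-SVP is taken over at ωB97M-V/def2-TZVP, and eight times out of ten that misses by 1.1 kcal/mol or less; the lower member stays the lower in 135 of 156 pairs that can be ranked; single reaction energies are shifted at least twice as much, 3.2 kcal/mol against 0.5 kcal/mol in the median; whether either level is right in itself, these counts do not say. For this pair the rule is off by 1.0 kcal/mol, a miss within the 1.1 kcal/mol that covers eight pairs in ten; and the methoxy member keeps the lower reaction energy from B3LYP-D3(BJ)/def2-SVP to ωB97M-V/def2-TZVP.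

How often such an estimate holds was counted on some computed cases of the class; for further cases it may hold less often.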